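Start with the drawing: `c1coc([CH2:4][OH:9])n1.COC[N:6]=[CH2:1]>>c1coc([CH:4]=[O:9])n1.COC[NH:6][CH3:1]`. The alcohol carbon C4 carries H4, the hydroxyl oxygen O9 and a ring. Across from it stands the imine `[CH2:1]=[N:6]COC`, with C1 double-bonded to N6. H4 has to go from C4 to C1, and H9 from O9 to N6. C4-O9 rises to a double bond and C1-N6 drops to a single bond, leaving an aldehyde and an amine.

The one change is the ring on C4: an oxazol-2-yl ring in `OCc1ncco1`, a 3-fluorophenyl ring in `OCc1cccc(F)c1`. That group sits directly on an atom that loses a bond, and everything else in the two drawings is identical.

The forecaster reasoned that the departing H4 would leave C4 short of electrons, and that the ring would have to make up for it. The forecaster judged that the fluorine would act on its ring only inductively, and that this ring would still support C4 reasonably well. It thought the oxazol-2-yl ring would be a poorer donor and that its carbon between ring oxygen and ring nitrogen would pull density away from C4. It reasoned that the ring nitrogen could hold on to the hydroxyl hydrogen in the free alcohol, and that giving up this contact would add to the oxazol-2-yl barrier. The forecaster concluded that the 3-fluorophenyl member would have the lower barrier, and it guessed a size for the gap.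

The level is ωB97M-V/def2-TZVP//B3LYP-D3(BJ)/def2-SVP in the gas phase, the energies are given in electronic energy and a barrier is counted from the separated molecules, unless something else is named. On the question of the two rings, the blind forecast that the 3-fluorophenyl member would have the lower barrier holds: the barrier in electronic energy above the separated molecules at ωB97M-V/def2-TZVP//B3LYP-D3(BJ)/def2-SVP in the gas phase for the oxazol-2-yl member, 30.0 kcal/mol, is higher than that for the 3-fluorophenyl member, 25.6 kcal/mol. The blind forecast of 2.0 kcal/mol for the gap by which the 3-fluorophenyl member would lie below the other, both barriers taken in electronic energy above the separated molecules at ωB97M-V/def2-TZVP//B3LYP-D3(BJ)/def2-SVP in the gas phase, came out 2.4 kcal/mol too small. Member against member, the barrier in electronic energy above the separated molecules at ωB97M-V/def2-TZVP//B3LYP-D3(BJ)/def2-SVP in the gas phase of the oxazol-2-yl member lies 4.4 kcal/mol above that of the 3-fluorophenyl member.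

Now the transition states. By bond order is meant the Wiberg bond order in the IAO basis, at B3LYP-D3(BJ)/def2-SVP. The transition state is central in both members. The ring sits on C4. The bond to ask about now is H4-C4, and the two members are about the same in the H9-N6 distance, the H4-C4 distance, the mean share of their change in bond order that the four forming and breaking bonds have made and the synchronicity, all at the transition state. At the receiving end of H4, H4-C1 at the transition state of the oxazol-2-yl member, 1.54 Å, is longer than that bond at the transition state of the 3-fluorophenyl member, 1.50 Å. On the hydroxyl side, O9-H9 at the transition state of the 3-fluorophenyl member, 1.30 Å, is shorter than that bond at the transition state of the oxazol-2-yl member, 1.34 Å.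

Taking the 3-fluorophenyl member alone, O9-H9 is further along than H4-C1 at the transition state of the 3-fluorophenyl member, and at the transition state of the 3-fluorophenyl member, H4-C4 and H4-C1 are about equally far along. Turning to the oxazol-2-yl member, O9-H9 is further along than H4-C1 at the transition state of the oxazol-2-yl member, and at the transition state of the oxazol-2-yl member, H4-C4 and H4-C1 are about equally far along. For the two bonds at H9, at the transition state of the 3-fluorophenyl member, O9-H9 and H9-N6 are about equally far along, and O9-H9 and H9-N6 are about equally far along at the transition state of the oxazol-2-yl member.

Then comes the place where the step ends, with the aldehyde `O=Cc1ncco1` on one side and the amine `CNCOC` on the other: the reaction energy in electronic energy between the separate, relaxed molecules of the two sides at ωB97M-V/def2-TZVP//B3LYP-D3(BJ)/def2-SVP in the gas phase for the 3-fluorophenyl member, -12.6 kcal/mol, is lower than that for the oxazol-2-yl member, -7.1 kcal/mol. A second pair of barriers closes the comparison: the barrier in electronic energy above the separated molecules at B3LYP-D3(BJ)/def2-SVP in the gas phase for the oxazol-2-yl member, 17.3 kcal/mol, is higher than that for the 3-fluorophenyl member, 13.7 kcal/mol.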